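How far does the barrier of this step move between two kinds of calculation, and what do I allow for on a next step of its kind?

Start with the groups on the reacting atoms, in the reaction as drawn: `CC(=O)[N-:1][N+:7](C)=[CH2:9].COC(=O)O[CH:2]=[CH2:8]>>COC(=O)O[C@H:2]1[CH2:9][N:7](C)[N:1](C(C)=O)[CH2:8]1`. As drawn, from left to right, this step is a 1,3-dipolar cycloaddition of an azomethine imine to an alkene.

Take the azomethine imine, `[CH2:9]=[N+:7](C)[N-:1]C(C)=O`, along its chain of three atoms: N1, N7 and C9. N1 bears an acetyl group and a formal negative charge. N7, its neighbour, bears a methyl group and a formal positive charge, and it is joined to C9 by a double bond. C9 is a methylene end, with two hydrogens on it.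

Now the alkene, `[CH2:8]=[CH:2]OC(=O)OC`, a neutral molecule with a double bond between C2 and C8. C2 carries one hydrogen and the oxygen of a methyl carbonate group; that oxygen links C2 to a carbonyl carbon, whose remaining single-bonded oxygen carries a methyl group. C8 is a methylene end, with two hydrogens.

The pairing of the ends is this: C9 meets the oxygen-bearing C2, and N1 meets the methylene C8. Two bonds form in this step, C9-C2 and N1-C8. C9-N7 drops to a single bond, and C2-C8 drops to a single bond. The saddle point of this step has the endo shape.

The product, `COC(=O)O[C@H:2]1[CH2:9][N:7](C)[N:1](C(C)=O)[CH2:8]1`, holds a new five-membered ring, closed by those two new bonds, with N1 and N7 as neighbours in it. The formal charges are gone, and C2 is drawn as a stereocentre bearing the carbonate oxygen.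

Gas phase, electronic energies, barriers from the separated molecules; the geometries come from B3LYP-D3(BJ)/def2-SVP. This step's barrier is 5.9 kcal/mol at B3LYP-D3(BJ)/def2-SVP and 11.9 kcal/mol at ωB97M-V/def2-TZVP: it moves by +6.0 kcal/mol. In its class, 95 steps computed alike, the same change comes to +5.7 kcal/mol in the median and to between +5.0 kcal/mol and +7.1 kcal/mol in eight of ten: this step lies inside that span. What to allow for on a next step of this class computed alike: 1.4 kcal/mol around the barrier at B3LYP-D3(BJ)/def2-SVP with the class's median added, as in eight of ten or more of these steps. This step's own sum, 11.6 kcal/mol, misses its barrier at ωB97M-V/def2-TZVP by 0.3 kcal/mol: within the allowance.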